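The azide `N#CC[N:8]=[N+:3]=[N-:2]` carries a cyanomethyl group on N8, the nitrogen at one end of its chain of three nitrogen atoms; N3 is the middle atom and N2 the free end. The alkene `C/[CH:9]=[CH:7]/OC` has a methoxy group on C7 and a methyl group on C9, placed on opposite sides of the double bond.

Which bonds must change to reach `CO[C@@H:7]1[C@@H:9](C)[N:2]=[N:3][N:8]1CC#N`? Two new bonds appear: N8-C7 forms and N2-C9 forms. The substituted nitrogen is thus joined to the carbon that bears the methoxy group, and the free nitrogen end to the carbon that bears the methyl group. C7-C9 drops to a single bond, and so does N8-N3. The reacting atoms N8, N3, N2, C9 and C7 form a ring of five atoms at the transition state.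

How high does this saddle point lie, and above what? Before any value can be quoted, a convention is needed: barriers are counted from the separated molecules; unless something else is named they are given in electronic energy, in the gas phase, at ωB97M-V/def2-TZVP//B3LYP-D3(BJ)/def2-SVP.

With that settled, the calculation finds a barrier of 17.4 kcal/mol in electronic energy above the separated molecules at ωB97M-V/def2-TZVP//B3LYP-D3(BJ)/def2-SVP in the gas phase.

From where else can the count begin? Two molecules that approach each other can be taken at another starting point than far apart. For the same saddle point the computed climb then comes out as a barrier of 23.7 kcal/mol in electronic energy above the complex of the two partners at ωB97M-V/def2-TZVP//B3LYP-D3(BJ)/def2-SVP in the gas phase.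

How far apart do the two zeros lie at the level of the geometries themselves? There, counted from the complex of the two partners the barrier in electronic energy at B3LYP-D3(BJ)/def2-SVP in the gas phase is 8.5 kcal/mol higher than counted from the separated molecules. Keep basis-set superposition in mind: with a double-zeta basis, partners that sit close use each other's basis functions, so the complex and the saddle point both come out a few kcal/mol too low relative to the separated molecules.

What do other levels make of the same geometries? Set side by side, on the geometries optimised at B3LYP-D3(BJ)/def2-SVP, the saddle point's and those of the minima on both sides, the barrier in electronic energy above the separated molecules in the gas phase comes to 10.3 kcal/mol at B3LYP-D3(BJ)/def2-SVP, 14.4 kcal/mol at B3LYP-D3(BJ)/def2-TZVP, 14.4 kcal/mol at PBE0-D3(BJ)/def2-TZVP, 19.2 kcal/mol at ωB97X-D/def2-TZVP and 17.4 kcal/mol at ωB97M-V/def2-TZVP.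

How does each of these stand against the geometry's own level? For the same functional, in electronic energy in the gas phase, the change from B3LYP-D3(BJ)/def2-SVP to B3LYP-D3(BJ)/def2-TZVP//B3LYP-D3(BJ)/def2-SVP raises the barrier, counted from the separated molecules, by 4.1 kcal/mol. With the second functional, in electronic energy in the gas phase, the change from B3LYP-D3(BJ)/def2-SVP to PBE0-D3(BJ)/def2-TZVP//B3LYP-D3(BJ)/def2-SVP raises the barrier, counted from the separated molecules, by 4.0 kcal/mol. For the third, in electronic energy in the gas phase, the change from B3LYP-D3(BJ)/def2-SVP to ωB97X-D/def2-TZVP//B3LYP-D3(BJ)/def2-SVP raises the barrier, counted from the separated molecules, by 8.9 kcal/mol.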